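Start with what the drawing gives you, before anybody talks about energies. Here is the step: `CC(C)(C)/[CH:9]=[CH:5]\[CH2:2][B:6](C)C>>CC(C)(C)[C@H:9]([B:6](C)C)[CH:5]=[CH2:2]`. On the left, B6 carries two methyl groups and is bonded to the methylene carbon C2. C2 is joined to C5, C5 is doubly bonded to C9, and C9 bears a tert-butyl group. That tert-butyl group and C2 stand on the same side of the double bond. On the right, B6 sits on C9, beside the tert-butyl group, with its two methyl groups still in place, and C5 and C2 form a terminal double bond. Which bonds have to change? B6-C9 forms and B6-C2 breaks. C5-C9 drops to a single bond, and C2-C5 rises to a double bond. You can also see that C9, an alkene carbon on the left, is a stereocentre on the right. As drawn, from left to right, this step is a 1,3-borotropic shift of an allylboron compound.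

What would you predict from these structures alone? The forecaster reasoned that the empty orbital on boron would engage the alkene while B6 remained bonded to C2. It pictured one bridged structure with B6 spanning C2 and C9 and the allyl unit delocalized. It thought that the cis tert-butyl group should raise the energy of the reactant. It reasoned that the tert-butyl group beside C9 should push the transition state up in turn. From that balance the forecaster inferred a figure for the barrier. Through a single bridged structure, the two boron bonds should change together. The transition state should sit near the middle of the path, and the path should run in one stage.

Now walk the path from the reactant end. Barriers are counted from the minimum at the reactant end of the path; unless something else is named they are given in electronic energy, in the gas phase, at B3LYP-D3(BJ)/def2-SVP. By bond order is meant the Wiberg bond order in the IAO basis, by charge the IAO charge. Put your finger on B6 and its bonds to C9 and C2: 25% into the stretch of the path in which the bonds change, the electronic energy at B3LYP-D3(BJ)/def2-SVP in the gas phase stands at 11.6 kcal/mol above the minimum at the reactant end of the path; B6-C9 is 2.47 Å long (bond order 0.21), B6-C2 is 1.62 Å long (0.88). Where does the transition state lie? The transition state lies at 55% of the stretch of the path in which the bonds change. And what does B6 look like there? 55% into the stretch of the path in which the bonds change, the electronic energy at B3LYP-D3(BJ)/def2-SVP in the gas phase stands at 18.4 kcal/mol above the minimum at the reactant end of the path; B6-C9 is 1.90 Å long (bond order 0.55), B6-C2 is 1.79 Å long (0.62). How high is that barrier? The calculation gives a barrier of 15.8 kcal/mol in electronic energy above the minimum at the reactant end of the path at ωB97M-V/def2-TZVP//B3LYP-D3(BJ)/def2-SVP in the gas phase. The path itself carries a barrier of 18.4 kcal/mol in electronic energy above the minimum at the reactant end of the path at B3LYP-D3(BJ)/def2-SVP in the gas phase. The blind forecast of 16.0 kcal/mol for the barrier in electronic energy above the minimum at the reactant end of the path at B3LYP-D3(BJ)/def2-SVP in the gas phase was 2.4 kcal/mol too low. How far have the two boron bonds come by then? The blind forecast that the transition state would be central holds: the two forming and breaking bonds have made 46% of their change in bond order at the transition state, on average: by that measure (under 40% early, over 60% late) it is central; where it lies on the way, in per cent of the stretch, is another measure. Do B6-C9 and B6-C2 change together? The blind forecast that the two bonds would change together along the path is one that the numbers lean against: they put the forming of B6-C9 ahead of the breaking of B6-C2, though not by enough on every measure for a firm call. And the shape of the whole path? The forecast that the path would run in one stage holds: along the path the bonds change in one stage. Now go on along the path, with your finger still on B6: 74% into the stretch of the path in which the bonds change, the electronic energy at B3LYP-D3(BJ)/def2-SVP in the gas phase stands at 14.5 kcal/mol above the minimum at the reactant end of the path; B6-C9 is 1.66 Å long (bond order 0.81), B6-C2 is 2.14 Å long (0.33). The point at 74% of that stretch is not the path's end: its energy stands 11.1 kcal/mol above the minimum at the product end of the path. The step has a reaction energy of 3.4 kcal/mol in electronic energy between the minima at the two ends of the path at B3LYP-D3(BJ)/def2-SVP in the gas phase.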